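The forecaster had the structures, the list of bonds that change, the level and the medium in front of it, and no number from the calculation. The step as drawn is `O=[C:5]1[CH:8]=[C:6](c2ncco2)[C@@H:4]1F>>O=[C:5]=[CH:8]/[C:6](c1ncco1)=[CH:4]/F`. The step drawn here, read from left to right, is an electrocyclic ring opening of a cyclobutenone to a vinylketene.

On the left stands a four-membered ring made of C5, C8, C6 and C4. C5 carries the carbonyl oxygen, C4 carries the fluorine and a hydrogen, and C6 carries the oxazolyl ring. The ring double bond lies between C8 and C6. Reading from left to right, C5-C4 breaks, C5-C8 rises to a double bond, C6-C4 rises to a double bond, and C8-C6 drops to a single bond. On the right the ring is open and C5 is the middle carbon of the ketene.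

What could the forecaster make of that? It reasoned that the fluorine on C4 would turn outward as the ring opens. It thought a lone pair on fluorine turning that way would mix in helpfully and bring the barrier down. The oxazolyl ring should spread out the character that C6 would pick up on the way to the top, and the forecaster judged that this would help further. The forecaster concluded that the barrier should lie below that of a plain cyclobutenone.

For the geometry, the forecaster pictured C5-C4 stretched past a normal single bond at the transition state, somewhere between that bond and two separated carbons. It assumed the opening would be close to thermoneutral. It reasoned that the gain from opening the four-membered ring would roughly balance the cost of turning a ketone carbonyl into a ketene. The transition state should then sit near the middle of the path.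

Now to the optimised structures. In the calculation the closed ring has a C5-C4 distance of 1.57 Å at the reactant end of the path. The path then reaches a saddle point with a single imaginary frequency of 560i cm-1. At that saddle point the optimised structure has a C5-C4 distance of 2.10 Å at the transition state. The forecast of 2.15 Å for C5-C4 is 0.05 Å longer than the calculated value and counts as a hit.

Next comes the height of the climb. The level is B3LYP-D3(BJ)/def2-TZVP//B3LYP-D3(BJ)/def2-SVP in the gas phase and the energies are given in free energy (harmonic, 1 M), unless something else is named; a barrier is counted from the minimum at the reactant end of the path. In the calculation, getting over that saddle point costs a barrier of 20.0 kcal/mol in free energy (harmonic, 1 M) above the minimum at the reactant end of the path at B3LYP-D3(BJ)/def2-TZVP//B3LYP-D3(BJ)/def2-SVP in the gas phase. The blind forecast of 24.0 kcal/mol for the barrier in free energy (harmonic, 1 M) above the minimum at the reactant end of the path at B3LYP-D3(BJ)/def2-TZVP//B3LYP-D3(BJ)/def2-SVP in the gas phase lies 4.0 kcal/mol over the calculated value. The open vinylketene on the right is reached with a reaction energy of -4.9 kcal/mol in free energy (harmonic, 1 M) between the minima at the two ends of the path at B3LYP-D3(BJ)/def2-TZVP//B3LYP-D3(BJ)/def2-SVP in the gas phase.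

That leaves the look of the transition state, and the four changing bonds describe it. The bond orders are of Wiberg's kind, in the IAO basis and the charges are IAO charges, at B3LYP-D3(BJ)/def2-SVP. The saddle point has a C5-C4 bond order of 0.41 at the transition state, set beside a C5-C8 bond order of 1.35. The remaining two ring bonds show a C6-C4 bond order of 1.27 and a C8-C6 bond order of 1.34. C5-C4 stands at 57% of its change in bond order. The closed ring has C5 with a charge of 0.35 e at the reactant end of the path and C4 with a charge of 0.13 e. At the saddle point the calculation has C5 with a charge of 0.37 e at the transition state and C4 with a charge of 0.07 e. Along the path the bonds change in one stage. On where this saddle point stands along the path, the blind forecast that the transition state would be central holds: this is a central transition state.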